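In `c1(-c2c(C)cc(Oc3nccc4occc34)cc2)c(c[n:2]nc1C)C.C=C[CH2:8][Br:5]>>c1nc(c2ccoc2c1)Oc1cc(c(-c2c(C)c[n+:2]([CH2:8]C=C)nc2C)cc1)C.[Br-:5]`, N2 is one of two adjacent nitrogen atoms in a six-membered ring. Its neighbours are the second ring nitrogen and a ring carbon that carries a hydrogen. Each of these two neighbours is joined to a ring carbon with a methyl group, and the ring carbon between those two methyl-bearing carbons holds the substituted benzene ring. In the allyl bromide, C8 is a methylene carbon that bears Br5 and a vinyl group. The new bond N2-C8 forms and C8-Br5 breaks; in the product, N2 carries the allyl group and a positive formal charge, and bromide stands alone as an anion.

The step is a halide displacement at carbon by a pyridine-type nitrogen.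

How high is the barrier of this step? In which kind of energy, and counted from what? As to the energies, values are gas-phase electronic energy, measured from the separate molecules, unless said otherwise. Behind the energies and geometries stands a neural network potential, OrbMol v2. The step has a 23.1 kcal/mol barrier in electronic energy above the separated molecules. The path was traced from a single initial conformer.

The next kind of energy is free energy, with low modes treated after Grimme: the entropy of each vibration lies between that of a harmonic oscillator and that of a free rotor, the softer the vibration, the closer to the rotor, while zero-point energy and enthalpy stay harmonic. The barrier counted from the separate molecules goes up by 13.8 kcal/mol when free energy (low modes after Grimme, at 298 K and 1 atm) takes the place of electronic energy. The same saddle point carries a 36.9 kcal/mol barrier in free energy above the separate molecules.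

From where is a barrier between two partners counted? Two molecules offer two zeros, one with the molecules apart and one with them paired. Counting from the partners' complex instead of the isolated molecules puts 4.0 kcal/mol on the electronic barrier. This second count gives the step a 27.1 kcal/mol barrier in electronic energy above the partners' complex. Its free-energy counterpart is a 29.0 kcal/mol barrier in free energy above the two partners' complex. The potential approximates ωB97M-V/def2-TZVPD.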